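At the reactant end of the path stands `[H]/[N:8]=[C:3](C)/[CH:2]=[C:5](/O)[CH:7](N)O`, with every bond as drawn. The chain runs from the imine nitrogen N8 through C3, C2 and C5 to C7. N8 is doubly bonded to C3, which also bears a methyl group. C2 carries one hydrogen and is doubly bonded to C5, which bears a hydroxyl group. C7 is the saturated end of the chain: it holds an amino group, a hydroxyl group and the hydrogen H7. The product is `C/[C:3]([NH2:8])=[CH:2]/[C:5](O)=[C:7](\N)O`, in which the former H7 sits on N8 and the nitrogen has become an amino group.

Reading the two structures against each other gives the list of changes. C7-H7 breaks. N8-H7 forms. C7-C5 rises to a double bond, and C5-C2 drops to a single bond. C3-C2 rises to a double bond, and C3-N8 drops to a single bond. The atoms N8, C3, C2, C5, C7 and H7 make up the ring of six atoms at the transition state, so the hydrogen passes from one end of the conjugated chain to the other within one molecule.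

Three questions are open. Where along the path does the transition state lie? How high is it? Does H7 leave C7 and reach N8 in separate events, or do the two bonds to hydrogen change as one?

Two conventions are needed to follow the path. For the energies, unless something else is named, an energy here is an electronic energy at B3LYP-D3(BJ)/def2-SVP in the gas phase, and a barrier is counted from the minimum at the reactant end of the path. For the bonds, the bond orders are of Wiberg's kind, in the IAO basis.

The quantities to watch are the distance from H7 to the nitrogen and the state of its bond to carbon. The calculation finds that 26% into the stretch of the path in which the bonds change, the electronic energy at B3LYP-D3(BJ)/def2-SVP in the gas phase stands at 12.0 kcal/mol above the minimum at the reactant end of the path; N8-H7 is 1.85 Å long (bond order 0.08), C7-H7 is 1.10 Å long (0.82).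

The next place to look is the top of the profile, where the same two distances to H7 can be set side by side. There the calculation finds that 61% into that stretch the energy stands at 24.8 kcal/mol; N8-H7 is 1.34 Å long (bond order 0.45), C7-H7 is 1.39 Å long (0.43). As to its location, the transition state comes at 61% of the stretch of the path in which the bonds change.

The height of this point is the barrier of the step. The calculation gives a 24.8 kcal/mol barrier in electronic energy above the minimum at the reactant end of the path at B3LYP-D3(BJ)/def2-SVP in the gas phase. On the same geometries, the second level gives a 28.8 kcal/mol barrier in electronic energy above the minimum at the reactant end of the path at ωB97M-V/def2-TZVP//B3LYP-D3(BJ)/def2-SVP in the gas phase.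

There remains the question of the sequence in which the two bonds to the hydrogen change. According to the calculated bond orders, along the path C7-H7 and N8-H7 change together.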